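What could the forecaster see? Only the drawn structures, the list of changing bonds, the level and the medium. It saw no energy, no length, no bond order. I start from the same place.

The reactant is `[cH:1]1[cH:2][cH:9][n:8][n:5][cH:7]1`, a six-membered ring with two neighbouring nitrogens, N8 and N5. The product is `C1=C[C@H]2N=N[C@@H]12`, two four-membered rings joined along one edge. In labels the step is `[n:8]1[n:5][cH:7][cH:1][cH:2][cH:9]1>>[N:8]1=[N:5][C@H:7]2[C@@H:9]1[CH:2]=[CH:1]2`. I walk round the ring: N8, N5, C7, C1, C2, C9, back to N8. C7 and C9 sit across from each other. C9-C7 forms. That is the only new bond as drawn, and no bond is broken. One product ring holds the double bond between N8 and N5. The other ring holds the double bond between C1 and C2. C7 and C9 each keep their hydrogen and become the two shared corners.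

Now the forecast. The forecaster reasoned that the six-membered ring would give up all of its cyclic stabilization on closing. It expected two fused four-membered rings to be a costly replacement. It also argued that this mode of ring closing should be the thermally disfavoured one by orbital symmetry, so the saddle point would lie above what the product alone demands. The forecaster thought the two nitrogens would ease the cost only marginally. On those grounds it guessed a barrier. The forecaster assumed that the product would lie high above the reactant. It inferred that the cross-ring distance should already have contracted a great deal at the saddle point. It therefore expected a transition state with the look of the product, and it guessed a length for the new bond there.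

I turn to the calculation, geometry first. The saddle point has a single imaginary frequency of 565i cm-1, and the path runs in one stage. The calculation gives C9-C7 measuring 1.94 Å at the transition state. For the other end it gives C9-C7 measuring 1.55 Å at the product end of the path.

How far along is the new bond? One convention is needed: by bond order is meant the Wiberg bond order in the IAO basis, by charge the IAO charge, at B3LYP-D3(BJ)/def2-SVP. The calculation finds a C9-C7 bond order of 0.54 at the transition state, and C9-C7 has covered 49% of the way to its product bond order. For the carbon-carbon and the nitrogen-nitrogen bond opposite each other in the ring it gives a C2-C1 bond order of 1.70 and an N8-N5 bond order of 1.68. The four bonds around the new corners come next. On the C9 side the calculation gives a C2-C9 bond order of 1.12 and a C9-N8 bond order of 1.18. On the C7 side it gives a C7-C1 bond order of 1.15 and an N5-C7 bond order of 1.17.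

What do the two carbons carry? At the start the calculation puts a charge of -0.02 e on C9 at the reactant end of the path and a charge of -0.02 e on C7. At the saddle point it puts a charge of 0.11 e on C9 at the transition state and a charge of -0.11 e on C7.

Now I need energies. Throughout, energies are given in electronic energy at ωB97M-V/def2-TZVP//B3LYP-D3(BJ)/def2-SVP in the gas phase, unless something else is named, and a barrier is counted from the minimum at the reactant end of the path. For the whole step the calculation gives a reaction energy of 63.9 kcal/mol in electronic energy between the minima at the two ends of the path at ωB97M-V/def2-TZVP//B3LYP-D3(BJ)/def2-SVP in the gas phase. For the climb, the same saddle point gives a barrier in electronic energy above the minimum at the reactant end of the path in the gas phase of 101.6 kcal/mol at B3LYP-D3(BJ)/def2-SVP, 97.3 kcal/mol at M06-2X/def2-TZVP and 95.6 kcal/mol at ωB97M-V/def2-TZVP.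

Guess by guess, then. On the length of the new bond: the blind forecast of 2.05 Å for C9-C7 at the transition state came out 0.11 Å too long, which counts as a hit. On the place of the saddle point along the path: the blind forecast that the transition state would be late does not hold: the transition state is central. On the height: the blind forecast of 78.0 kcal/mol for the barrier in electronic energy above the minimum at the reactant end of the path at ωB97M-V/def2-TZVP//B3LYP-D3(BJ)/def2-SVP in the gas phase came out 17.6 kcal/mol too low.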